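Look at the two structures with me, and begin where the forecaster began. The forecaster thought at once of a vinyl group wandering from one nitrogen to another. The reactant is `[H]/N=C(/[N:8]=[O+]/[H])[N:1]([CH:9]=C)[CH2-:5]` and the product is `[H]/N=C(/[N:8](O)[CH:9]=C)[N:1]=[CH2:5]`. What changes as drawn? C9, the vinyl carbon attached to nitrogen, gives up its place on N1: the C9-N1 bond breaks. The same carbon ends up on N8: the N8-C9 bond forms. Beside this, C5-N1 rises to a double bond, and the double bond between N8 and the oxygen drops to a single bond. In the reactant C5 is drawn with a negative formal charge and the oxygen next to N8 with a positive one; the product is drawn with no formal charges at all.

How did the forecaster go on from there? It reasoned that the migrating carbon would have to be partly bonded to both nitrogens at once, bridging them across the central carbon. The forecaster pictured the lone pair on C5 folding into the bond to N1 and pushing electron density toward N8. It thought that N8, next to the positively charged oxygen, would be eager to take up the incoming carbon. The forecaster argued that quenching the charge separation should release a good deal of energy, and that the transition state should therefore lie toward the reactant side. On the same line of thought, the breaking bond was expected to be stretched only somewhat and the forming bond was expected to be still long. As for the height of the climb, the forecaster judged that the cramped bridging geometry and the flat vinyl carbon would keep the barrier from being tiny. It reasoned further that the push from one end and the pull from the other should keep the barrier below that of an ordinary thermal shift of this kind.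

Now to the calculation, and geometry comes before energy. One general point about the route: the path runs in one stage. Where does the migrating carbon sit at the top? Take the new bond to begin with: the optimised saddle point has N8-C9 at 1.80 Å at the transition state, against N8-C9 at 1.39 Å at the product end of the path. The blind forecast of 2.10 Å for N8-C9 at the transition state was 0.30 Å too long. And the old bond? It starts with C9-N1 at 1.43 Å at the reactant end of the path, and the saddle point shows C9-N1 at 1.62 Å at the transition state. On that distance, the forecast of 1.90 Å for C9-N1 was 0.28 Å too long.

Lengths are one yardstick; bond orders are another. You need a word on definitions here: the bond orders are of Wiberg's kind, in the IAO basis and the charges are IAO charges, at B3LYP-D3(BJ)/def2-SVP. At the top of the path you find an N8-C9 bond order of 0.52 at the transition state and a C9-N1 bond order of 0.71, while the bond to the methylene end shows a C5-N1 bond order of 1.73. How far along is each bond on its own scale? For the new one, N8-C9 has made 45% of its change in bond order; for the old one, C9-N1 has made 31% of its change in bond order. Across both, on average the two forming and breaking bonds stand at 38% of their change in bond order. That brings us to the place of the saddle point on the path: the blind forecast that the transition state would be early holds: this is an early transition state.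

Energies remain, and they need a convention: barriers are counted from the minimum at the reactant end of the path; unless something else is named they are given in electronic energy, in the gas phase, at ωB97M-V/def2-TZVP//B3LYP-D3(BJ)/def2-SVP. From end to end the step has a reaction energy in electronic energy between the minima at the two ends of the path at ωB97M-V/def2-TZVP//B3LYP-D3(BJ)/def2-SVP in the gas phase that comes to -46.7 kcal/mol. How high is the climb? Comparing methods on the same geometries, keeping the structures of the saddle point and of the minima on both sides as B3LYP-D3(BJ)/def2-SVP gave them, the barrier in electronic energy above the minimum at the reactant end of the path in the gas phase is 28.0 kcal/mol at B3LYP-D3(BJ)/def2-SVP, 28.1 kcal/mol at M06-2X/def2-TZVP and 26.2 kcal/mol at ωB97M-V/def2-TZVP. Concerning that height, the blind forecast of 20.0 kcal/mol for the barrier in electronic energy above the minimum at the reactant end of the path at ωB97M-V/def2-TZVP//B3LYP-D3(BJ)/def2-SVP in the gas phase was 6.2 kcal/mol too low.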